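Reading `N=[C:4]=[CH2:5].[H]/N=[CH:6]\[NH2:1]>>[H]/N=[C:4](/[CH2:5]/[CH:6]=N\[H])[NH2:1]`, the bonds to make are C5-C6 and C4-N1, and the bond to break is N1-C6. A carbon-carbon bond forms, a carbon-nitrogen bond forms, a carbon-nitrogen bond breaks and a carbon-carbon double bond becomes a single bond: this pattern the step shares with the other members of its class, steps that start from two molecules, all from a public data set, all recomputed alike. Membership goes by the changing bonds and by which of them share an atom, not by what else the molecules bear; the largest member has 10 non-hydrogen atoms.

One partner is ketenimine, a three-atom chain in which the central carbon C4 carries a double bond to the methylene carbon C5 and a double bond to an imine nitrogen with one hydrogen on it. The other partner is formamidine: C6 carries one hydrogen, a double bond to an imine nitrogen with its own hydrogen, and a single bond to N1, the amino nitrogen with two hydrogens. Beyond these atoms, the only substituents anywhere are hydrogens, and neither partner has a ring or a formal charge. C5-C4 drops to a single bond. At the saddle point the reacting atoms C4, C5, C6 and N1 form a ring of four atoms. The product is an open chain with C5 as a methylene link between two carbons. C4 now bears the amino nitrogen N1, its imine nitrogen and C5, an amidine carbon. C6 now bears its hydrogen, its imine nitrogen and C5, an imine carbon.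

Both barriers are electronic energies in the gas phase, counted from the separated molecules, on geometries from B3LYP-D3(BJ)/def2-SVP. The barrier of this step: 51.2 kcal/mol at B3LYP/def2-SVP; 46.0 kcal/mol at B3LYP-D3(BJ)/def2-SVP; the move, -5.2 kcal/mol. Over 217 steps of the class, computed alike, that change has a median of -7.1 kcal/mol; its middle eight tenths run from -9.3 kcal/mol to -5.9 kcal/mol: this step lies over the upper end of that span. The barrier at B3LYP-D3(BJ)/def2-SVP of a next step computed alike is estimated by its barrier at B3LYP/def2-SVP with the class's median added, give or take 2.2 kcal/mol: the sum lay that near in eight of ten or more of the steps counted. This step's own barriers, 51.2 kcal/mol at B3LYP/def2-SVP and 46.0 kcal/mol at B3LYP-D3(BJ)/def2-SVP, differ by 5.2 kcal/mol; the class's median added gives a sum of 44.1 kcal/mol, 1.9 kcal/mol away: within the allowance; that allowance is the span's longer side from the median: a step can lie beyond the end nearer the median and within the allowance. This step is one of the 217 steps counted.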